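`c1coc(/[CH:1]=[CH:6]/[CH:5]=[CH:8]/COC[CH:3]=[CH2:9])c1`

The bonds to make and break run among C1, C6, C5, C8, C3 and C9, and all of them can be read off the reaction as drawn: `c1coc(/[CH:1]=[CH:6]/[CH:5]=[CH:8]/COC[CH:3]=[CH2:9])c1>>c1coc([C@H:1]2[CH2:9][C@H:3]3COC[C@H:8]3[CH:5]=[CH:6]2)c1`. The step drawn here, read from left to right, is an intramolecular Diels-Alder reaction.

What is the starting molecule? It is one open chain with a ring at one end. A furan ring is bound to C1 through the ring carbon next to its oxygen. From C1 the chain runs through a conjugated diene, C1, C6, C5 and C8, with double bonds at C1-C6 and C8-C5 and a single bond at C5-C6. From C8 a methylene, an ether oxygen and a second methylene lead on to C3. C3 carries the double bond to C9, a terminal methylene. Diene and alkene thus belong to the same molecule, joined by a link of three atoms.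

Which bonds are new? Two bonds form, C8-C3 and C1-C9. Each joins one end of the diene to one carbon of the alkene.

What happens to the bonds already there? All of them stay in place as connections, and four change their order. C5-C6 rises to a double bond. C8-C5, C6-C1 and C3-C9 each drop to a single bond.

What does the product look like? C1, C9, C3, C8, C5 and C6 make up a six-membered ring, and its one double bond is C5-C6. The link closes a further ring of five atoms: C3, a methylene, the oxygen, a methylene and C8. The two rings share the bond C8-C3. The furan ring stays as it was, now on a saturated ring carbon, and the product is drawn with stereocentres at C1, C3 and C8.

What stands on the reacting atoms? C1 bears the furan ring and one hydrogen. C6 and C5 each bear one hydrogen. C8 bears one hydrogen and a methylene of the link, and C3 likewise bears one hydrogen and the other methylene. C9 bears two hydrogens and no other group. The ether oxygen is one methylene away from C8 and one methylene away from C3.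

Counted from the minimum at the reactant end of the path, the energies are electronic, at B3LYP-D3(BJ)/def2-SVP in the gas phase; how far a bond has come is measured by the share made of its change in Wiberg bond order from end to end of the path. This step's barrier is 17.5 kcal/mol and its reaction energy -33.7 kcal/mol. The saddle point in numbers: C8-C3 2.19 Å (bond order 0.37) and C1-C9 2.25 Å (bond order 0.36).

There the two forming bonds have come 37% of their way on the mean; in its class, 166 steps computed alike, the median is 35% and eight of ten lie between 33% and 38%: this step lies at the upper edge of that span, within a point of its end. Of these steps the half with a reaction energy of -36.3 kcal/mol or under has its saddle points at a median of 34%, the other half at 37%: in this class the bonds have come less far at the saddle points of the more downhill steps; this step is of the less downhill half. Three classes computed alike, in the order of their median reaction energies, each with that median and with the median of how far the bonds have come at its saddle points: this step's class, 166 steps: -36.3 kcal/mol, 35%; a transfer of two hydrogens from an amine borane to an imine, 36 steps: -19.1 kcal/mol, 38%; a loss of carbon dioxide from a 1,3,4-oxathiazol-2-one to a nitrile sulfide, 44 steps: +8.6 kcal/mol, 62%. Within 3 points of the median of this step's class: there lie eight of ten or more of its steps, and so much a next step of the class has to allow for; less far the more downhill that next step is.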